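`Fc1ccc([CH2:9]/[CH:7]=[CH:5]\[CH:11]=[CH:3]/[CH:2]=[CH2:6])cc1>>Fc1ccc(/[CH:9]=[CH:7]/[CH:5]=[CH:11]\[CH:3]=[CH:2]/[CH3:6])cc1`

`C1CC([CH2:9]/[CH:7]=[CH:5]\[CH:11]=[CH:3]/[CH:2]=[CH2:6])C1>>C1CC(/[CH:9]=[CH:7]/[CH:5]=[CH:11]\[CH:3]=[CH:2]/[CH3:6])C1`

The two reactions drawn here belong to one class: read from left to right, each is a [1,7]-sigmatropic hydrogen shift.

The single change between the two structures is the group on C9: the 4-fluorophenyl member carries a 4-fluorophenyl group there, and the cyclobutyl member carries a cyclobutyl group. The 4-fluorophenyl group is a benzene ring of six carbon atoms with fluorine opposite the point of attachment. The cyclobutyl group is a saturated ring of four carbon atoms, attached through one of them. The rest of each reactant is the same open chain of seven carbon atoms, running C9, C7, C5, C11, C3, C2, C6, with double bonds at C7-C5, C11-C3 and C2-C6. C9 is a methylene carbon that bears H9, and C6 is a methylene end. In both reactions H9-C9 breaks and H9-C6 forms, which carries H9 from one end of the chain to the other. C9-C7, C5-C11 and C3-C2 each rise to a double bond, and C7-C5, C11-C3 and C2-C6 each drop to a single bond. The varied group stands directly on C9, the atom that loses H9. Each product is a conjugated triene with a methyl group at C6 and the varied group on C9, now a doubly bonded carbon.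

One set of geometries, from B3LYP-D3(BJ)/def2-SVP, serves both kinds of energy, and the harmonic frequencies come from there too; the numbers compared are barriers at B3LYP-D3(BJ)/def2-SVP in the gas phase; at 1.0 kcal/mol or less a gap counts as too close to call; for either member a barrier is the height above the reactant at its lowest located minimum; for the free energies every molecule counts as an ideal gas at 1 atm and 298.15 K.

In electronic energy one finds a barrier of 18.2 kcal/mol for the 4-fluorophenyl member and of 20.7 kcal/mol for the cyclobutyl member; between the two lies a gap of 2.5 kcal/mol, the 4-fluorophenyl member being the lower.

For the 4-fluorophenyl member the barrier in free energy is 18.0 kcal/mol, for the cyclobutyl member it is 19.9 kcal/mol; the 4-fluorophenyl member's is the lower by 1.9 kcal/mol.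

The change from electronic energy to free energy moves the 4-fluorophenyl member's barrier by -0.2 kcal/mol and the cyclobutyl member's by -0.8 kcal/mol; the gap between the two, counted as the cyclobutyl member's barrier less the 4-fluorophenyl member's, changes from +2.5 kcal/mol to +1.9 kcal/mol, by 0.6 kcal/mol.

Across 164 counted pairs of 66 reactions in this class, barriers move by 0.7 kcal/mol in the median, gaps by 0.3 kcal/mol, each taken without its sign; in eight of ten pairs the gap moves by 0.7 kcal/mol at most; 102 of the pairs have a gap that is called in electronic energy: in free energy the order is kept in 79 of these, turned round in none and too close to call in 23; this pair is among those counted.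

When a further pair of the class is taken up, the gap in free energy is usually found within 0.7 kcal/mol of the gap in electronic energy; the barriers themselves move at least twice as far: 0.7 kcal/mol in the median against 0.3 kcal/mol; what is counted is what the change of the kind of energy does to a pair's gap, not the error of the harmonic treatment.

Worked on this pair: a move of 0.6 kcal/mol, within the allowance of 0.7 kcal/mol; the 4-fluorophenyl member has the lower barrier in electronic energy and in free energy alike: the order holds.

How often such an estimate holds was counted on some computed cases of the class; for further cases it may hold less often.

The electronic barriers are better taken from ωB97M-V/def2-TZVP, which on the same geometries gives 25.2 kcal/mol for the 4-fluorophenyl member and 26.9 kcal/mol for the cyclobutyl member.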